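`C[C@H](CNc1cc[c:3]([N:8]2CCN(C)CC2=[O:10])[c:11](-[c:2]2[c:6]([Cl:1])cc(Cl)c[cH:9]2)[n:4]1)Nc1ccc([N+](=O)[O-])c([NH2:7])n1`

I start at the nitro group. It sits on a pyridine ring, and beside it is an amino group that carries H7. I follow the ring's other amino nitrogen into the chain. It reaches a stereocentre with a methyl group, then a methylene, then another amino nitrogen. That nitrogen lands on a second pyridine ring, the one holding N4. I note a piperazinone ring on this pyridine, joined through N8. Its carbonyl oxygen, O10, stands on the carbon beside N8, and its far nitrogen carries a methyl group. I go on to C11. There the bond to C2 leads into a dichlorophenyl ring, and this bond is my moving part.

The motion is the passage of two joined aromatic rings through one plane.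

I look at the atoms flanking the bond. Next to the axis, C6 bears a chlorine, C9 bears a hydrogen, C3 bears a nitrogen substituent and N4 is bare. Now I ask myself some questions. Which atoms pair up as the rings pass? How far does the turn run? Does the axis stretch, and does the angle at C2 open? Which atoms meet on each side? The chain lets the far amino group reach the carbonyl, so does H7 stay beside O10? What does the passage cost, and where does the end lie?

In the flat form C3 lines up with C9, and N4 with C6.

The other way through the plane, with C3 facing C6, was not computed.

I take the shape first. The twist about C11-C2 moves from about 65° through 4° at the transition state to about 60°. At the transition state the dihedral angle C3-C11-C2-C6 comes to 176°. C11-C2 moves from 1.49 Å through 1.50 Å at the transition state to 1.49 Å. The angle C11-C2-C6 goes from 123° in the form it leaves to 125° at the transition state and to 123° in the form it reaches.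

Next I check both edges of the passage. N8···H9 at 2.13 Å is the closest contact on its side at the transition state. N4···Cl1 at 2.82 Å is the closest contact on its side at the transition state.

Then I glance back along the chain. The contact H7···O10 is 2.1 Å in the form it leaves, 2.8 Å at the transition state and 2.6 Å in the form it reaches.

I turn to the energies and set my terms.

Read each energy as a gas-phase electronic energy and each barrier as the height above the first minimum; a free energy is named as such.

The neural network potential OrbMol v2 stands in for ωB97M-V/def2-TZVPD throughout; only one starting conformer was followed.

The climb comes to a 14.8 kcal/mol barrier in electronic energy. Thermal terms turn that into 15.3 kcal/mol as a free energy of activation (298 K, low modes after Grimme). I also write down 13.1 kcal/mol in electronic energy for the reverse step. The end lies 1.7 kcal/mol above the start in electronic energy. The free energy of the step comes to 1.5 kcal/mol.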